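The question is which bonds change, in what sequence and at what energetic cost, in the step `O=C1CC[N+:7](=[CH2:6])[N-:2]1.c1cc([C:4]#[CH:5])ccn1>>O=C1CC[N:7]2[CH2:6][CH:5]=[C:4](c3ccncc3)[N:2]12`. N2 bears the formal negative charge and is bonded to the ring carbonyl carbon. N7 bears the formal positive charge, is bonded to N2 and is doubly bonded to the methylene carbon C6. In the other molecule, C4 and C5 are joined by a triple bond; C4 carries the pyridine ring and C5 carries a hydrogen. Two bonds form, C6-C5 and N2-C4. C6-N7 drops to a single bond, and C5-C4 is drawn double in the product.

The step drawn here, read from left to right, is a 1,3-dipolar cycloaddition of an azomethine imine to an alkyne.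

Partner A is `[CH2:6]=[N+:7]1CCC(=O)[N-:2]1`, which bears N2, C6 and N7, and partner B is `[CH:5]#[C:4]c1ccncc1`, which bears C4 and C5.

The forecaster reasoned that partner A would react through its occupied frontier orbital with the empty orbital of partner B. It thought that conjugation with the pyridine ring would shift the acceptor coefficient toward C5. It argued that the carbonyl group on N2 would delocalize the negative charge and, mistakenly, that this would leave C6 a larger share of the donor orbital than N2; in an azomethine imine that orbital is largest on the terminal nitrogen, here N2. On that mistaken premise it judged N2 to be a poorer nucleophile; it also judged C4 the more stabilized alkyne carbon. The forecaster concluded that C6-C5 would be further along at the transition state than N2-C4. It also guessed a distance for C6-C5 and for N2-C4 at the transition state. The forecaster reasoned that the acyl group would stabilize the dipole somewhat and that partner B would be only mildly activated; it concluded that these two features would fix the barrier.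

The calculation locates a saddle point with a single imaginary frequency of 372i cm-1 and lengths of 2.11 Å for C6-C5 and 2.53 Å for N2-C4 at the transition state. The forecast of 2.20 Å for C6-C5 was 0.09 Å too long, which counts as a hit. The forecast of 2.50 Å for N2-C4 was 0.03 Å too short, which counts as a hit. The two bonds reach their final form in the product, with C6-C5 measuring 1.51 Å at the product end of the path and N2-C4 measuring 1.40 Å.

Bond orders are Wiberg bond orders in the IAO basis and charges are IAO charges, at B3LYP-D3(BJ)/def2-SVP. How far has each bond come at the saddle point? The optimised structure has C6-C5 with a bond order of 0.38 at the transition state and N2-C4 with a bond order of 0.16. Beside them stand C6-N7 with a bond order of 1.38 and C5-C4 with a bond order of 2.47. C6-C5 stands at 37% of its change in bond order, and N2-C4 stands at 15% of its change in bond order. Along the path C6-C5 changes before N2-C4. C6-C5 makes up 87% of the stretching of the two forming bonds in the imaginary mode. The blind forecast that C6-C5 would be further along than N2-C4 at the transition state holds: at the transition state, N2-C4 is less advanced than C6-C5. The path runs in one stage, and the saddle point is early.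

How high is the barrier? Energies are given in electronic energy at ωB97M-V/def2-TZVP//B3LYP-D3(BJ)/def2-SVP in the gas phase and a barrier is counted from the separated molecules, unless something else is named. The calculation gives a barrier of 8.8 kcal/mol above the separated molecules, in electronic energy at ωB97M-V/def2-TZVP//B3LYP-D3(BJ)/def2-SVP in the gas phase. The blind forecast of 13.5 kcal/mol for the barrier in electronic energy above the separated molecules at ωB97M-V/def2-TZVP//B3LYP-D3(BJ)/def2-SVP in the gas phase was 4.7 kcal/mol too high.

What does it cost to bend each partner into shape? The electronic distortion energy of partner B at B3LYP-D3(BJ)/def2-SVP in the gas phase, 8.3 kcal/mol, is smaller than that of partner A, 10.4 kcal/mol. The 10.4 kcal/mol of electronic energy to distort partner A, the 8.3 kcal/mol of electronic energy to distort partner B and the electronic interaction energy of -15.9 kcal/mol between them add up to the barrier of 2.8 kcal/mol in electronic energy above the separated molecules at B3LYP-D3(BJ)/def2-SVP in the gas phase.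

Where does the step end? It closes with a -58.3 kcal/mol reaction energy between the separate, relaxed molecules of the two sides, in electronic energy at ωB97M-V/def2-TZVP//B3LYP-D3(BJ)/def2-SVP in the gas phase.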